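`[Rh+2:6]<-1<-2<-3<-4([O:7]C(C)=[O:1])(<-[n:3]5c([NH:5]c6cc(ccc6)CC)nccc5-c5ccs[cH:4]5)<-[cH]5[cH]4[cH]3[cH]1[cH-]25`

The organic partner is a pyrimidine, attached to rhodium through its ring nitrogen N3. The ring carbons on either side of N3 carry its two substituents. One holds an amine nitrogen bearing H5 and an aryl ring, and that aryl ring has an ethyl group meta to the amine nitrogen. The other holds a thiophene, joined through a ring carbon that neighbours C4, while C4 itself lies beside the sulfur and carries H4. The step runs as follows: `[Rh+2:6]<-1<-2<-3<-4([O:7]C(C)=[O:1])(<-[n:3]5c([NH:5]c6cc(ccc6)CC)nccc5-c5ccs[cH:4]5)<-[cH]5[cH]4[cH]3[cH]1[cH-]25>>[Rh+2:6]1<-2<-3<-4<-5(<-[O:7]=C(C)[OH:1])(<-[n:3]6c(ccnc6[NH:5]c6cccc(c6)CC)-c6[c:4]1scc6)<-[cH-]1[cH]5[cH]2[cH]4[cH]13`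

What happens here is a metalation of an aromatic carbon by rhodium, with the proton passed to a bound carboxylate. In the starting complex Rh6 bears cyclopentadienyl and acetate. The acetate is attached through O7, and its second oxygen, O1, stands free of the metal. Both energies and geometries were produced by OrbMol v2, which is a neural network potential. As drawn, Rh6-C4 and H4-O1 form, and C4-H4 breaks. The drawing of the end places a new chelate around the metal, whose ring runs through Rh6, N3, the pyrimidine carbon, the thiophene carbon and C4. The former acetate stays on rhodium through O7 as acetic acid, and the cyclopentadienyl ring remains in place. The system bears one positive charge, with no counterion.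

The drawing leaves several matters open. Is C4 already within reach of the metal in the starting complex? At the start C4 touches Rh6, although the drawing gives no bond. At the start Rh6-C4 is 2.40 Å, at the saddle point 2.18 Å, at the end 2.01 Å. Does the barrier include any change in how the carboxylate is held? Opening the carboxylate chelate comes before this step and is not in the barrier.

How far has the transfer advanced at the saddle point? C4-H4 runs from 1.08 Å at the start to 1.28 Å at the saddle. H4-O1 is 1.36 Å in the transition structure and 0.98 Å at the end. What line does the moving hydrogen take between its two partners? At the transition state the angle C4-H4-O1 comes to 174°. What becomes of the attachment through O7? Rh6-O7 is 2.04 Å at the start, 2.08 Å at the saddle and 2.15 Å at the end. How does the new chelate sit around rhodium? The angle N3-Rh6-C4 is 77° in the transition structure and 78° at the end, and the angle O7-Rh6-C4 is 98° at the saddle point. Does the amine hydrogen stay near O7 along the path? At the start the distance H5···O7 is 2.1 Å, at the transition state 2.1 Å, at the end 2.6 Å.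

OrbMol v2 imitates ωB97M-V/def2-TZVPD, and a small network taught at that level on like steps corrected the electronic energies. What height does the path reach, and where does it finish? The measure is gas-phase electronic energy, from the starting minimum. The path passes through a saddle point 5.8 kcal/mol above the start. The path started from one initial conformer. The second minimum sits 11.0 kcal/mol below the first. That leaves 16.8 kcal/mol for the reverse step. Zero-point energy is left out of the electronic energies, and a hydrogen moves in this step.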